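`C[Si](C)(C)[C:9](=[O:4])[CH:5]=[C:3]=[O:1].[CH:6]#[CH:10]>>C[Si](C)(C)[c:9]1[o:4][cH:6][cH:10][c:3](=[O:1])[cH:5]1`

`Fc1c(F)c(F)c([C:9]([CH:5]=[C:3]=[O:1])=[O:4])c(F)c1F.[CH:6]#[CH:10]>>Fc1c(F)c(F)c(-[c:9]2[cH:5][c:3](=[O:1])[cH:10][cH:6][o:4]2)c(F)c1F`

Taken from left to right as drawn, each of the two reactions is a [4+2] cycloaddition of an alpha-oxoketene with an alkyne to a 4H-pyran-4-one.

The single change between the two structures is the group on C9: the trimethylsilyl member carries a trimethylsilyl group there, the pentafluorophenyl member a pentafluorophenyl group. In each reaction the left-hand side has two molecules. One is the alpha-oxoketene, an open chain in which C9 is double-bonded to O4 and single-bonded to C5, C5 is double-bonded to C3, and C3 is double-bonded to O1. The other is the alkyne, with a triple bond between C6 and C10. The right-hand side has one molecule, a six-membered ring of the atoms O4, C6, C10, C3, C5 and C9, with O1 as the carbonyl oxygen on C3. The bond changes are the same in both members. Two new bonds close the ring: O4-C6 forms and C3-C10 forms. No connection between two atoms is lost. O4-C9 drops to a single bond, and C5-C3 drops to a single bond. C9-C5 rises to a double bond. C6-C10, a triple bond on the left-hand side, is a double bond on the right-hand side. The varied group sits on C9 on both sides, attached through silicon in the trimethylsilyl member and through a ring carbon of the fluorinated ring in the pentafluorophenyl member. C9 is itself an atom whose bonds change, and it is next to O4, one end of a new bond.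

Neither kind of energy has structures of its own: structures and harmonic frequencies are those of B3LYP-D3(BJ)/def2-SVP; neither the level nor the medium changes: each number is a reaction energy at B3LYP-D3(BJ)/def2-SVP in the gas phase; reaction energies are ranked with their signs, the more negative being the lower, and not ranked at 1.0 kcal/mol or less apart; either member's reaction energy is a difference between the separate, relaxed molecules of the two sides: right-hand side less left-hand side; in the free energies the temperature is 298.15 K and each molecule is an ideal gas at 1 atm; both reactions join two molecules into one; the entropy lost with the free motion of two molecules enters only the free energy, with a plus sign.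

Taken in electronic energy, the reaction energy is -68.7 kcal/mol in the trimethylsilyl member's case and -64.6 kcal/mol in the pentafluorophenyl member's: the trimethylsilyl member is lower in reaction energy by 4.1 kcal/mol.

For the reaction energy in free energy the calculation returns -50.7 kcal/mol for the trimethylsilyl member and -46.9 kcal/mol for the pentafluorophenyl member; the difference comes to 3.8 kcal/mol, and the lower value belongs to the trimethylsilyl member.

The difference, the pentafluorophenyl member's reaction energy less the trimethylsilyl member's, is what a formal exchange would cost or give: the pentafluorophenyl member's reaction forwards together with the trimethylsilyl member's backwards.

Between electronic energy and free energy the shifts in reaction energy are +18.0 kcal/mol for the trimethylsilyl member, +17.7 kcal/mol for the pentafluorophenyl member: the difference goes from +4.1 kcal/mol to +3.8 kcal/mol, a change of 0.3 kcal/mol.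

From 231 reactions of this class 335 pairs were formed and counted: this change of the kind of energy shifts a reaction energy by 18.8 kcal/mol and the difference within a pair by 0.5 kcal/mol, median sizes; in eight pairs out of ten the difference changes by at most 1.1 kcal/mol; 218 pairs can be ranked in electronic energy, and in free energy the ranking is unchanged in 202, reversed in none and lost, as too close, in 16; the pairs counted for the class include this pair.

In the case of one more pair from this class, take the difference as it stands in electronic energy and use that value in free energy: eight pairs out of ten stay within 1.1 kcal/mol; the lower member stays the lower in 202 of 218 pairs that can be ranked; a difference changes by 0.5 kcal/mol in the median, a reaction energy on its own shifts by 18.8 kcal/mol: at least twice as much; what is measured is the change of the kind of energy, not the error of the harmonic treatment.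

The rule, applied to this pair, misses by 0.3 kcal/mol, within the 1.1 kcal/mol allowed; the ranking is the same both times: the trimethylsilyl member lies lower in electronic energy and in free energy.

How often such an estimate holds was counted on some computed cases of the class; for further cases it may hold less often.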